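Trust the drawing before anything else: `c1cc[n:3]cc1.CC(C)[C:5](=[O:8])[O:9][OH:6]>>c1cc[n+:3]([O-:6])cc1.CC(C)[C:5]([OH:8])=[O:9]`. N3 is the ring nitrogen of pyridine, with a ring carbon on each side. In the peracid, C5 is joined to O9, O9 to O6, and O6 bears H6. C5 also carries the doubly bonded O8 and an isopropyl group. As drawn, N3-O6 and H6-O8 form, and O6-H6 and O6-O9 break.

The step drawn here, read from left to right, is an oxidation of a pyridine at nitrogen to its N-oxide by a peracid.

What should happen, judging from the structures alone? The forecaster judged the nitrogen of pyridine a moderate nucleophile. It expected the isopropyl group on C5 to do little to activate the peracid, and it expected a barrier typical of an oxygen transfer of this sort. The forecaster reasoned that O6-O9 would be the weak link and would stretch under attack by N3. The proton transfer from O6 to O8 should lag, with H6 still largely on O6 at the transition state. That would put the change in O6-O9 ahead of the change in H6-O8. The forecaster judged the transition state to lie midway and so to be central. The forecaster reasoned that H6 would shift only in a separate later segment, and it concluded that the path would run in two stages.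

Now to the calculation, and to what its numbers mean. The setting, unless another is named: electronic energy, B3LYP-D3(BJ)/def2-SVP, the gas phase, with a barrier measured from the complex of the two partners. By bond order is meant the Wiberg bond order in the IAO basis, by charge the IAO charge.

Where on the stretch does the transition state lie? 45% of the stretch of the path in which the bonds change lies before the transition state.

How high is the climb to it? In the calculation the climb comes out as a 31.6 kcal/mol barrier above the complex of the two partners, in electronic energy at ωB97M-V/def2-TZVP//B3LYP-D3(BJ)/def2-SVP in the gas phase. The path's own energies give a 25.9 kcal/mol barrier above the complex of the two partners, in electronic energy at B3LYP-D3(BJ)/def2-SVP in the gas phase. The blind forecast of 18.0 kcal/mol for the barrier in electronic energy above the complex of the two partners at B3LYP-D3(BJ)/def2-SVP in the gas phase was 7.9 kcal/mol too low.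

How far have the bonds come at that saddle point? The blind forecast that the transition state would be central does not hold: judged by how far the bond changes have come at the transition state, 30% on average (under 40% early, over 60% late), the transition state is early; the per cent of the stretch says where it lies on the way, which is another measure.

Is O6-O9 further along than N3-O6 there? O6-O9 is further along than N3-O6 at the transition state.

What is left of O6-O9 a little beyond the top, and how much of H6-O8 exists? At 51% of the stretch of the path in which the bonds change, the electronic energy at B3LYP-D3(BJ)/def2-SVP in the gas phase is 25.7 kcal/mol above the complex of the two partners, with N3-O6 at 1.77 Å (bond order 0.55), H6-O8 at 1.57 Å (0.19), O6-H6 at 1.02 Å (0.68), O6-O9 at 1.94 Å (0.39).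

Which of O6-O9 and H6-O8 moves sooner? The blind forecast that O6-O9 would change before H6-O8 along the path holds: along the path H6-O8 lags behind O6-O9.

By how much? O6-O9 has made half of its change by 41% of the stretch of the path in which the bonds change, and H6-O8 has made half of its change by 82% of that stretch.

Does O6-H6 hold out as well? Along the path O6-H6 lags behind O6-O9.

Has H6 truly crossed from O6 to O8, and is anything left of O6-O9? At 98% of the stretch of the path in which the bonds change, the electronic energy at B3LYP-D3(BJ)/def2-SVP in the gas phase is 4.0 kcal/mol below the complex of the two partners, with N3-O6 at 1.38 Å (bond order 1.13), H6-O8 at 1.07 Å (0.63), O6-H6 at 1.48 Å (0.23), O6-O9 at 2.29 Å (0.02).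

From the point at 98% of that stretch the energy has 24.3 kcal/mol yet to fall to the minimum at the product end of the path. The step has a reaction energy that comes to -28.3 kcal/mol between the minima at the two ends of the path, in electronic energy at B3LYP-D3(BJ)/def2-SVP in the gas phase.

And the shape of the path as a whole? The blind forecast that the path would run in two stages does not hold: along the path the bonds change in one stage.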